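Which bonds have to be made and broken in the reaction `O=[c:9]1[o:5][n:1][c:3](-[c:8]2cccc(C3OCCO3)c2)[o:2]1>>O=[C:9]=[O:5].c1cc(C2OCCO2)c[c:8]([N:1]=[C:3]=[O:2])c1`, and how high is its barrier?

The step drawn here, read from left to right, is a loss of carbon dioxide from a dioxazolone to an isocyanate (the Lossen type).

One bond has to be made, C8-N1, and three have to be broken: C8-C3, N1-O5 and C9-O2. The reactant `O=[c:9]1[o:5][n:1][c:3](-[c:8]2cccc(C3OCCO3)c2)[o:2]1` is built around a five-membered ring of C9, O5, N1, C3 and O2. C9 is the carbonyl carbon of that ring: it bears an exocyclic oxygen by a double bond and is singly bonded to both O5 and O2. N1 is bonded to O5, is doubly bonded to C3 and bears no substituent. C3 stands between N1 and O2 and bears the benzene ring through C8. That benzene ring carries one further substituent, meta to C8: a dioxolane ring, joined through its acetal carbon, with two oxygen atoms and two methylene groups. No atom of this dioxolane ring is labelled, and it stands unchanged on both sides of the arrow.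

N1-O5 and C9-O2 are both bonds of the five-membered ring, and with their loss the ring is open. O5-C9 rises to a double bond, and C9 departs with O5 and the exocyclic oxygen as `O=C=O`. C3-O2 rises to a double bond. C8-C3 breaks and C8-N1 forms, which places the benzene ring on nitrogen. In the new molecule `[O:2]=[C:3]=[N:1][c:8]1cccc(C2OCCO2)c1`, N1 bears the benzene ring and a double bond to C3, and C3 bears two double bonds, one to N1 and one to O2.

Both barriers count from the reactant at its lowest located minimum, at B3LYP-D3(BJ)/def2-SVP in the gas phase, with geometries and harmonic frequencies of that level; in this class one molecule passes through the saddle point.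

Vibrations keep half a quantum each even at absolute zero: the zero-point energy; its change on the way to the saddle point goes into the barrier.

This reaction's barrier: 42.0 kcal/mol in electronic energy, 38.8 kcal/mol with zero-point energy; the correction is -3.2 kcal/mol.

In the 233 reactions counted for this class the median correction is -3.2 kcal/mol, four in five from -3.3 kcal/mol to -3.0 kcal/mol.

What to try on a further reaction of the class: take off 3.2 kcal/mol, allow a margin of 0.2 kcal/mol; at least four cases in five stayed inside that.

For this reaction the median correction gives 38.8 kcal/mol, the computed barrier 38.8 kcal/mol: a gap of 0.0 kcal/mol, inside the margin.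

How often such an estimate holds was counted on some computed cases of the class; for further cases it may hold less often.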